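`C[S@:6](=[O:4])[CH2:5]/[CH:8]=[CH:7]/c1ccco1`

C7-O4 has to form and C5-S6 has to break in the reaction `C[S@:6](=[O:4])[CH2:5]/[CH:8]=[CH:7]/c1ccco1>>C[S:6][O:4][C@H:7](c1ccco1)[CH:8]=[CH2:5]`. The step drawn here, read from left to right, is a [2,3]-sigmatropic rearrangement of an allylic sulfoxide or selenoxide (the Mislow-Evans type).

The reactant, `C[S@:6](=[O:4])[CH2:5]/[CH:8]=[CH:7]/c1ccco1`, is a sulfoxide with a stereogenic sulfur, drawn without formal charges. S6 carries a methyl group, the oxygen O4, drawn doubly bonded to it, and the methylene carbon C5. C5 bears two hydrogens and is joined to C8. C8 and C7 are the two carbons of an alkene, drawn trans, and each bears one hydrogen. C7 also carries a furan ring, attached through the ring carbon next to the ring oxygen. That ring has five atoms, and none of its bonds stands among those that change.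

The new bond C7-O4 joins the sulfoxide oxygen to the alkene carbon that bears the furan ring, and the bond that is lost, C5-S6, is the one that ties sulfur to the allyl chain. Three other bonds change order in the same step: C8-C5 rises to a double bond, C7-C8 drops to a single bond, and S6-O4 drops to a single bond. At the saddle point the reacting atoms O4, S6, C5, C8 and C7 form a ring of five atoms.

The product, `[CH2:5]=[CH:8][C@H:7]([O:4][S:6]C)c1ccco1`, is a sulfenate ester in which O4 bridges S6 and C7. S6 now bears the methyl group and O4 as its two neighbours, C7 has become a stereogenic carbon carrying hydrogen, O4, the furan ring and C8, and C5 is the methylene end of a new terminal alkene.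

Electronic energies in the gas phase, barriers from the reactant at its lowest located minimum; both levels on geometries from B3LYP-D3(BJ)/def2-SVP. This step's barrier is 12.6 kcal/mol at B3LYP-D3(BJ)/def2-SVP and 19.5 kcal/mol at B3LYP-D3(BJ)/def2-TZVP: it moves by +6.9 kcal/mol. For that change the class's median is +5.9 kcal/mol over 99 steps computed alike; eight of ten lie between +2.4 kcal/mol and +7.2 kcal/mol; this step lies inside that span. In eight of ten or more of these steps the class's median, added to the barrier at B3LYP-D3(BJ)/def2-SVP, gave the barrier at B3LYP-D3(BJ)/def2-TZVP to within 3.5 kcal/mol: on a next step of the class computed alike allow for that much. For this step the sum is 18.5 kcal/mol and the barrier at B3LYP-D3(BJ)/def2-TZVP 19.5 kcal/mol: 1.0 kcal/mol apart, within the allowance; without the median added the miss is 6.9 kcal/mol; this step is itself among the 99 steps counted.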